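`Cl/[CH:2]=[CH:7]/[CH:3]=[CH2:8].N#Cc1cccc([CH:5]=[O:1])c1`

Let us start with the ring of six atoms in which the bonds change: C8, C3, C7 and C2 from the chain, then O1 and C5 from the carbonyl group. Here is the whole step on the board: `Cl/[CH:2]=[CH:7]/[CH:3]=[CH2:8].N#Cc1cccc([CH:5]=[O:1])c1>>N#Cc1cccc([C@@H:5]2[CH2:8][CH:3]=[CH:7][C@@H:2](Cl)[O:1]2)c1`. As drawn, from left to right, this step is a hetero-Diels-Alder reaction of a diene with a heterodienophile.

Let us read the left side slowly. The chain carries chlorine on C2 and ends in a methylene group at C8. The aldehyde carbon C5 sits on a benzene ring that also bears a cyano group. Two bonds form, C8-C5 and C2-O1. C5-O1 drops to a single bond, C8-C3 drops to a single bond, and C7-C2 drops to a single bond, while C3-C7 rises to a double bond. On the right side, a six-membered ring holds one oxygen atom, with chlorine on C2 and the cyanophenyl group on C5. The saddle point we follow here is the exo one.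

So what do we mean when we say "the barrier" of this saddle point? How high does it stand, and does that height change when we hold the structures still and change the method? Where does the step end?

We need a convention to begin with: energies are given in electronic energy at ωB97M-V/def2-TZVP//B3LYP-D3(BJ)/def2-SVP in the gas phase and a barrier is counted from the separated molecules, unless something else is named. On that footing, the calculation arrives at a 25.1 kcal/mol barrier above the separated molecules, in electronic energy at ωB97M-V/def2-TZVP//B3LYP-D3(BJ)/def2-SVP in the gas phase.

Now we keep the structures on the board and change only the method used for the energy. Level after level on the same structures (the saddle point and the minima on both sides, from B3LYP-D3(BJ)/def2-SVP), the barrier in electronic energy above the separated molecules in the gas phase reads 20.5 kcal/mol at B3LYP-D3(BJ)/def2-SVP, 23.8 kcal/mol at B3LYP-D3(BJ)/def2-TZVP, 24.1 kcal/mol at ωB97X-D/def2-SVP, 27.1 kcal/mol at ωB97X-D/def2-TZVP and 25.1 kcal/mol at ωB97M-V/def2-TZVP.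

Let us now set each reading against the level that produced the geometries. With B3LYP-D3(BJ)/def2-SVP as the reference, B3LYP-D3(BJ)/def2-TZVP//B3LYP-D3(BJ)/def2-SVP gives a barrier, counted from the separated molecules, that is 3.3 kcal/mol higher, in electronic energy in the gas phase. Next on the board, with B3LYP-D3(BJ)/def2-SVP as the reference, ωB97X-D/def2-SVP//B3LYP-D3(BJ)/def2-SVP gives a barrier, counted from the separated molecules, that is 3.6 kcal/mol higher, in electronic energy in the gas phase. For the remaining comparison, with B3LYP-D3(BJ)/def2-SVP as the reference, ωB97X-D/def2-TZVP//B3LYP-D3(BJ)/def2-SVP gives a barrier, counted from the separated molecules, that is 6.6 kcal/mol higher, in electronic energy in the gas phase.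

That leaves the far end of the path, the closed ring `N#Cc1cccc([C@@H]2CC=C[C@@H](Cl)O2)c1`. The step has a -23.3 kcal/mol reaction energy between the minima at the two ends of the path, in electronic energy at B3LYP-D3(BJ)/def2-SVP in the gas phase. The same step shows a -26.1 kcal/mol reaction energy between the minima at the two ends of the path, in electronic energy at ωB97M-V/def2-TZVP//B3LYP-D3(BJ)/def2-SVP in the gas phase.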